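`O[c:4]1[nH][n:5][cH:6][cH:8]1`

A hydroxyl group sits on C4, and a ring nitrogen bearing hydrogen stands next to it, in `O[c:4]1[nH][n:5][cH:6][cH:8]1>>O[C:4]12N[N:5]1[CH:6]=[CH:8]2`. The steps classed with this one are steps that start from one molecule, taken from two public data sets and computed anew; they share one pattern of bonds with it: a carbon-nitrogen bond forms, an aromatic carbon-carbon bond becomes a double bond, an aromatic carbon-carbon bond becomes a single bond, two aromatic carbon-nitrogen bonds become single bonds and an aromatic nitrogen-nitrogen bond becomes a single bond. The class takes in which changing bonds share an atom and leaves out all else in a structure; in size the members go up to 10 non-hydrogen atoms. The reactant is a hydroxypyrazole: a five-membered aromatic ring that runs from C4 through the hydrogen-bearing nitrogen to N5, then on to C6 and C8, and back to C4. N5 is bonded directly to that nitrogen and carries no hydrogen, while C6 and C8 carry one hydrogen each. C4 and N5 are not bonded in the reactant; the hydrogen-bearing nitrogen stands between them on one side of the ring, and C8 and C6 on the other. C4-N5 forms across the ring. C4-C8 drops to a single bond, C6-N5 drops to a single bond, and C6-C8 rises to a double bond. The product is bicyclic: C4-N5 is shared by a new three-membered ring, closed through the hydrogen-bearing nitrogen, and a new four-membered ring that holds the double bond. C4 now bears the hydroxyl group and three ring bonds, and N5 bears three ring bonds. The two barriers are taken from the minimum at the reactant end of the path; one level serves throughout, B3LYP-D3(BJ)/def2-SVP in the gas phase, for geometries and harmonic frequencies too; in this class one molecule passes through the saddle point. Vibrations keep half a quantum each even at absolute zero: the zero-point energy; its change on the way to the saddle point goes into the barrier. For this step the calculation gives 97.0 kcal/mol in electronic energy and 94.3 kcal/mol with zero-point energy: its correction is -2.7 kcal/mol. Counted over 54 of the class's steps, the correction has a median of -2.9 kcal/mol; the middle four fifths reach from -3.4 kcal/mol to -2.2 kcal/mol; the step told here lies inside that range. An estimate for a further step of the class: its electronic barrier with 2.9 kcal/mol taken off, give or take 0.7 kcal/mol; at least four counted steps in five bear that out. On this step the rule predicts 94.1 kcal/mol, the calculation finds 94.3 kcal/mol, 0.2 kcal/mol away, inside the margin.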